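The case under discussion is this step: `C[C:4](c1cccc2c1C(=O)C(N)=C(C(N)=O)C2=O)=[O:6].[IrH+:1]<-1<-2<-3<-4<-5([O:3]CC[NH:5]5C)<-[cH]5[cH-]1[cH]2[cH]3[cH]45>>C[C@H:4](c1cccc2c1C(=O)C(N)=C(C(N)=O)C2=O)[OH:6].[Ir+:1]<-1<-2<-3<-45([N:5](CC[O:3]5)C)<-[cH]5[cH]4[cH]3[cH]2[cH-]51`. The step is the reduction of a carbonyl group by an iridium hydride and the amine bound beside it. Read from the methyl group of the ketone, the drawing passes through C4, which bears O6, into a benzene ring fused to a quinone ring that carries an amino group and a carboxamide. The second molecule leads to the metal along O3, an ethane bridge and N5, where a methyl group and H5 sit, and H1 sits on Ir1 itself. In the starting complex Ir1 carries cyclopentadienyl and an amino alkoxide. The charges drawn on the metal and on its ring cancel, and the complex is neutral. The neural network potential OrbMol v2 supplied coordinates and energies. The two molecules make up one complex at the start and at the end. The earlier and later steps of the cycle were not computed. As the drawing has it, C4-H1 and O6-H5 form while Ir1-H1 and N5-H5 break.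

The forecaster was given the structures, the type of step, the method and a remark on the start, but no number. The forecaster took H1 to be strongly hydridic, with the ring ligand and O3 both pushing electron density onto the metal, and took H5 to be acidified by the coordination of N5. It pictured a bifunctional outer-sphere path, in which the ketone docked by a hydrogen bond from H5 to O6, probably as the starting minimum, and hydride then moved to C4 with the proton following closely in a concerted but asynchronous event. It reasoned that the electron-poor quinone ring made C4 more electrophilic and that ortho crowding twisted the carbonyl out of conjugation, leaving little conjugation to lose, so both points argued for a low barrier and an early saddle point. It allowed something for the stabilisation that the hydrogen bond already gave the start. The new carbon–hydrogen and oxygen–hydrogen bonds were paid for by an unsaturated amido alkoxide metal, which lone-pair donation and the product alcohol partly rescued, and it judged the balance roughly thermoneutral, slightly downhill. At the transition state it pictured C4-H1 as still long and Ir1-H1 as stretched only a little.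

OrbMol v2 was fitted to ωB97M-V/def2-TZVPD, and a small network taught at that level on like steps corrected its electronic energies. In the arrangement computed, the aromatic ring on C4 points away from the ring ligand of Ir1. The measure is gas-phase electronic energy, from the first minimum. The step requires a climb of 23.2 kcal/mol to the saddle point. The start is one located arrangement of the partners, in one conformer, which need not be the lowest. The guess for the barrier, 8.0 kcal/mol, proved 15.2 kcal/mol too low. The end lies 1.6 kcal/mol above the start. For the end minus the start the forecast was -3.0 kcal/mol, 4.6 kcal/mol too low. Zero-point energy is left out of the electronic energies.

The hydride's path comes first. The hydride still bridges metal and carbon at the transition state, nearer to carbon, while the proton is on the move. Ir1-H1 is 1.59 Å in the reactant form and 1.86 Å in the transition state. For Ir1-H1 in the transition state the guess was 1.72 Å, 0.14 Å too short. C4-H1 goes from 1.22 Å at the saddle point to 1.08 Å in the product form. On C4-H1 at the saddle point the forecaster gave 1.58 Å, which is 0.36 Å too long. The angle Ir1-H1-C4 measures 146° at the saddle. The proton's path follows. N5-H5 is 1.02 Å in the reactant form and 1.19 Å at the transition state. In the product form O6-H5 measures 0.97 Å. No length is given for O6-H5 in the transition state, where the method is less sure. At the transition state the angle N5-H5-O6 comes to 165°. The frame around these atoms completes the account. O6-C4 runs from 1.21 Å in the reactant form to 1.33 Å at the saddle point and to 1.43 Å in the product form. Ir1-N5 runs from 2.12 Å in the reactant form to 2.09 Å at the saddle and to 1.91 Å in the product form. At the transition state Ir1-O3 reads 2.01 Å; it is 2.06 Å in the reactant form and 1.99 Å in the product form.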